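`C[C:6]#[N+:9][S-:1].FC(F)(F)Oc1cccc([CH:5]=[O:8])c1`

A methyl group sits on C6, and an aryl ring and a hydrogen sit on C5, in the reaction `C[C:6]#[N+:9][S-:1].FC(F)(F)Oc1cccc([CH:5]=[O:8])c1>>C[C:6]1=[N:9][S:1][C@H:5](c2cccc(OC(F)(F)F)c2)[O:8]1`. The partner `C[C:6]#[N+:9][S-:1]` is an open chain that runs from the methyl carbon through C6 and N9 to S1. C6-N9 is drawn as a triple bond, N9 carries a formal positive charge, and S1 carries a formal negative charge and bears no other group. N9 is bonded to C6 and S1 alone. The partner `[O:8]=[CH:5]c1cccc(OC(F)(F)F)c1` is an aromatic aldehyde: C5 is the formyl carbon, doubly bonded to O8, and it is attached directly to a benzene ring. That ring bears a trifluoromethoxy group meta to the formyl group, and both positions ortho to the formyl group carry hydrogen. As drawn, from left to right, this step is a 1,3-dipolar cycloaddition of a nitrile sulfide to a carbonyl group.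

The atoms that join the two partners are C6 and S1 on the one side and O8 and C5 on the other. C6-O8 forms, linking the carbon of the chain to the carbonyl oxygen. S1-C5 forms, linking the sulfur to the carbonyl carbon. These are the two new bonds of the step, and no bond breaks as drawn. O8-C5 drops to a single bond. C6-N9, triple in the reactant, is drawn double in the product. N9 stays in the chain between C6 and S1, and the methyl group stays on C6.

The product `C[C:6]1=[N:9][S:1][C@H:5](c2cccc(OC(F)(F)F)c2)[O:8]1` is drawn with no formal charges and contains a five-membered ring. Going round that ring, one meets O8, C6, N9, S1 and C5, and then O8 again. Its two oxygen and sulfur atoms are each bonded to two ring neighbours: O8 to C5 and C6, S1 to N9 and C5. C6 carries the methyl group outside the ring. C5 now bears four different groups, namely O8, S1, the aryl ring and the hydrogen, and the product is drawn with one configuration at that carbon.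

Energies are electronic, at B3LYP-D3(BJ)/def2-SVP in the gas phase, counted from the complex of the two partners; how far a bond has come means the share made of its change in Wiberg bond order between the path's two ends. The barrier comes to 11.6 kcal/mol, the reaction energy to -18.1 kcal/mol. At the saddle point C6-O8 measures 1.92 Å (bond order 0.34) and S1-C5 measures 2.54 Å (bond order 0.37). The 56 steps of its class, computed alike, have a median of 32% for how far the two forming bonds have come at the saddle point, and eight of ten lie between 29% and 34%; here it is 36% on the mean: this step lies over the upper end of that span. Cut in two at their median reaction energy, -23.5 kcal/mol, these steps stand so: the more downhill half has its saddle points at a median of 31%, the other half at 32%: within a point of each other: in this class the two halves do not part; this step is of the less downhill half. Its class beside two others computed alike, in the order of their median reaction energies; each gives that median and the median of how far the bonds have come at the saddle points: a 1,3-dipolar cycloaddition of a nitrile oxide to a thiocarbonyl group, 64 steps: -35.4 kcal/mol, 23%; this step's class, 56 steps: -23.5 kcal/mol, 32%; a loss of carbon monoxide from a pyrrole-2,3-dione to an imidoylketene, 182 steps: +37.8 kcal/mol, 74%. On a next step of this step's class allow for 3 points to either side of the class's median: eight of ten or more of its steps lie within that. With the geometries unchanged, a better level, ωB97M-V/def2-TZVP, gives this step a reaction energy of -28.3 kcal/mol. At ωB97M-V/def2-TZVP the median reaction energy for this step's class would be about -36 kcal/mol in place of -23.5 kcal/mol. At ωB97M-V/def2-TZVP the median reaction energy for the 1,3-dipolar cycloaddition of a nitrile oxide to a thiocarbonyl group would be about -45 kcal/mol in place of -35.4 kcal/mol. At ωB97M-V/def2-TZVP the median reaction energy for the loss of carbon monoxide from a pyrrole-2,3-dione to an imidoylketene would be about +29 kcal/mol in place of +37.8 kcal/mol.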